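Bonds to account for, read off the drawn step `C[C:5]#[N+:1][CH-:8][C:3](OC(F)(F)F)=[CH2:9]>>C[C:5]1=[N:1][CH:8]=[C:3](OC(F)(F)F)[CH2:9]1`: C5-C9 forms, C8-C3 rises to a double bond, C3-C9 drops to a single bond, and C5-N1 goes from the triple bond drawn on the left to a double bond. The reactant `C=C([CH-][N+]#CC)OC(F)(F)F` is an open chain, and the product `CC1=NC=C(OC(F)(F)F)C1` is a five-membered ring. The step drawn here, read from left to right, is a 1,5-electrocyclisation of a C-vinyl nitrile ylide.

Now the account, atom by atom. The chain to walk along has five atoms in it: C5, N1, C8, C3, C9. C5 carries a methyl group and is triple-bonded to N1. N1 bears the formal plus charge and has no substituent of its own; it is joined to C5 and C8 and nothing else. C8 bears the formal minus charge and one hydrogen. C3 is joined to C8, to C9 by a double bond as drawn, and to the oxygen of a trifluoromethoxy group. C9 is a methylene end with two hydrogens and no other substituent. So the two chain ends, C5 and C9, are the atoms that get joined: the methyl group sits on one of them, two hydrogens on the other, and the trifluoromethoxy group sits on C3, the neighbour of C9 inside the chain.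

In the product the same five atoms make up the ring. Reading round it: C5 keeps its methyl group and has a double bond to N1 and the new single bond to C9; N1 carries no formal charge and is joined to C5 and C8; C8 keeps its hydrogen and has the double bond to C3; C3 keeps the trifluoromethoxy group and has a single bond to C9; C9 keeps both hydrogens and stands between C3 and C5 as the methylene of the ring. The two formal charges of the reactant are gone, and the product is drawn neutral. C8-N1 is drawn as a single bond on both sides. No hydrogen moves, no group leaves, and the oxygen stays on C3: reactant and product hold the same atoms. One bond forms, and none breaks.

At B3LYP-D3(BJ)/def2-SVP in the gas phase: electronic energies, counted from the minimum at the reactant end of the path; a bond's progress is the share made of its change in Wiberg bond order between the path's two ends. 13.2 kcal/mol is the barrier, -39.7 kcal/mol the reaction energy. The saddle point in numbers: C5-C9 2.43 Å (bond order 0.31). The forming bond has come 24% of its way at the saddle point; the 66 steps of its class computed alike show a median of 25%, eight of ten between 24% and 25%: this step lies at the lower edge of that span, within a point of its end. Halved at the median of their reaction energies, -42.9 kcal/mol, these steps show a median of 24% at the saddle points of the more downhill half and of 25% in the other half: within a point of each other: in this class the two halves do not part; this step is of the less downhill half. Three classes, computed alike and ordered by their median reaction energies, each with that median and, behind it, the median of how far the bonds have come at its saddle points: this step's own class, 66 steps: -42.9 kcal/mol, 25%; 470 steps of the kind a 1,3-dipolar cycloaddition of an azide to an alkene: -20.4 kcal/mol, 35%; 183 steps of the kind a 1,5-shift of an acyl group between the two oxygens of an enol ester of a 1,3-dicarbonyl compound: +0.3 kcal/mol, 50%. A next step of this step's class has one point to allow for around the class's median: eight of ten or more of its steps keep within that. B3LYP-D3(BJ)/def2-SVP puts this step's reaction energy too high: on the same geometries ωB97M-V/def2-TZVP gives -48.6 kcal/mol. At ωB97M-V/def2-TZVP the median reaction energy for this step's class would be about -51 kcal/mol in place of -42.9 kcal/mol.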